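As drawn, the isopropyl member is `Br[C:4]#[N+:6][O-:1].CC(C)OC(=O)[CH:7]=[CH2:2]>>CC(C)OC(=O)[C@H:7]1[C:4](Br)=[N:6][O:1][CH2:2]1`. Bromine sits on C4 of the nitrile oxide, and the ester group sits on C7 of the alkene. C2, at the other alkene end, carries hydrogens and no group, and O1 is bound to N6 alone. C4-C7 and O1-C2 form, C7-C2 drops to a single bond, C4-N6 drops from a triple to a double bond, and a ring of five atoms closes that holds C4, N6, O1, C2 and C7.

The benzyl member, with the alkene `[CH2:2]=[CH:7]C(=O)OCc1ccccc1`, differs in one place: a benzyl group replaces the isopropyl group on the single-bonded oxygen of the ester. That oxygen is joined to the carbonyl carbon, and the carbonyl carbon is joined to C7. The varied group stands on no atom that gains a bond and on no neighbour of such an atom.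

From these structures the forecaster reasoned that the ester would pull on the alkene alike in both members. It reasoned that the isopropyl group would give slightly more electron density through the ester oxygen and leave the alkene marginally less electron-poor. The benzyl group was thought to be weakly withdrawing by induction, which would leave the alkene a touch more activated. The forecaster reasoned that the phenyl ring could fold back toward the dipole and gain some dispersion stabilisation at the transition state. It judged both effects to be small and to point the same way. The forecaster expected the benzyl member to have the lower barrier by a small margin, and it concluded that the two barriers should count as essentially the same.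

The level is ωB97M-V/def2-TZVP//B3LYP-D3(BJ)/def2-SVP in the gas phase, the energies are given in electronic energy and a barrier is counted from the separated molecules, unless something else is named. On the size of the gap, the blind forecast of 0.3 kcal/mol for the gap between the two barriers in electronic energy above the separated molecules at ωB97M-V/def2-TZVP//B3LYP-D3(BJ)/def2-SVP in the gas phase came out 1.7 kcal/mol too small. The blind forecast that the two barriers would come out about the same does not hold: the barrier in electronic energy above the separated molecules at ωB97M-V/def2-TZVP//B3LYP-D3(BJ)/def2-SVP in the gas phase for the benzyl member, 6.3 kcal/mol, is lower than that for the isopropyl member, 8.3 kcal/mol. Read as the effect of the one change, the barrier in electronic energy above the separated molecules at ωB97M-V/def2-TZVP//B3LYP-D3(BJ)/def2-SVP in the gas phase of the benzyl member lies 2.0 kcal/mol below that of the isopropyl member.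

Each transition state has its reacting atoms in a ring of five atoms, with the ester group s-cis. By bond order is meant the Wiberg bond order in the IAO basis, by charge the IAO charge, at B3LYP-D3(BJ)/def2-SVP. The ester group stands on C7, and C7 is the atom that takes up the new bond to C4. The optimised structure of the isopropyl member has lengths of 2.30 Å for C4-C7 and 2.27 Å for O1-C2 at the transition state of the isopropyl member, and the benzyl member has lengths of 2.30 Å for C4-C7 and 2.23 Å for O1-C2 at the transition state of the benzyl member. The two members are about the same in the C4-C7 distance, the charge on C4, the charge on O1, the charge on C7 and the charge on C2, all at the transition state. The other new bond closes on C2, the alkene end that carries no ester. For this bond, O1-C2 at the transition state of the isopropyl member, 2.27 Å, is longer than that bond at the transition state of the benzyl member, 2.23 Å.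

Within each structure the two new bonds can be set against each other. O1-C2 and C4-C7 are about equally far along at the transition state of the isopropyl member, and at the transition state of the benzyl member, O1-C2 and C4-C7 are about equally far along. Along the path, the transition state is early in both members.

The step ends at the ring `CC(C)OC(=O)[C@@H:7]1[CH2:2][O:1][N:6]=[C:4]1Br` and its benzyl counterpart `O=C(OCc1ccccc1)[C@@H:7]1[CH2:2][O:1][N:6]=[C:4]1Br`, with bromine on C4 and the ester on C7. For these products, the reaction energy in electronic energy between the separate, relaxed molecules of the two sides at ωB97M-V/def2-TZVP//B3LYP-D3(BJ)/def2-SVP in the gas phase for the isopropyl member, -54.7 kcal/mol, and that for the benzyl member, -55.4 kcal/mol, are about the same. Beside all this stands a second pair of barriers, and the barrier in electronic energy above the separated molecules at B3LYP-D3(BJ)/def2-SVP in the gas phase for the benzyl member, 1.3 kcal/mol, is lower than that for the isopropyl member, 3.5 kcal/mol.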